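Here is all that anyone had at the first glance: `Br[C:2]([CH:3]=[CH2:9])=[CH2:6].CC/[CH:1]=[N:8]/C>>CC[C@H:1]1[CH2:9][CH:3]=[C:2](Br)[CH2:6][N:8]1C`. The forecaster thought first of the two new bonds and judged that they should form very unequally.

As drawn, from left to right, this step is a hetero-Diels-Alder reaction of a diene with a heterodienophile. Partner A is `[CH2:9]=[CH:3][C:2](=[CH2:6])Br`, which bears C2, C3, C6 and C9, and partner B is `CC/[CH:1]=[N:8]/C`, which bears C1 and N8.

Take the two ends in turn. The forecaster reasoned that C1 would be the electrophilic end of partner B and that C9, remote from the bromine-bearing carbon, could push electron density toward it. It argued that the bromine on C2 should leave C6 less ready to bond to nitrogen, and that nitrogen would be a poor acceptor end. So C9-C1 was expected to be clearly the shorter distance at the transition state, with C6-N8 expected to be the longer one.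

How high should the climb be? The forecaster reasoned that neither partner would be activated. It reasoned that alkyl groups alone on partner B would give no help, with no acid present. It also thought that the bromine on partner A would do little for its donor ability. Bringing two molecules together should then add a further penalty in free energy through lost translational and rotational freedom. The forecaster concluded that the barrier in free energy would carry both burdens.

And how far along should the saddle point lie? The forecaster reasoned that both bonds would still be partly formed and the diene not yet flattened into the ring, so that the transition state would lie roughly midway and count as central.

Now to the calculation, and you begin with the carbon-carbon contact. The optimised structure has C9-C1 at 2.24 Å at the transition state. The forecast of 2.15 Å for C9-C1 is 0.09 Å shorter than the calculated value and counts as a hit.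

Where does the carbon-nitrogen contact stand? The same structure has C6-N8 at 2.02 Å. The forecast of 2.45 Å for C6-N8 is 0.43 Å longer than the calculated value. The guess that C9-C1 would be clearly the shorter distance does not hold: C6-N8 is the shorter one.

What sort of path are you looking at? The path runs in one stage. Its saddle point has a single imaginary frequency of 500i cm-1.

How far have the bonds come there? You need a yardstick for that: the bond orders are of Wiberg's kind, in the IAO basis and the charges are IAO charges, at B3LYP-D3(BJ)/def2-SVP. In the motion across the saddle, C9-C1 makes up 49% of the stretching of the two forming bonds in the imaginary mode, and C6-N8 makes up 51% of the stretching of the two forming bonds in the imaginary mode. The new bonds carry a C9-C1 bond order of 0.35 at the transition state and a C6-N8 bond order of 0.45. Inside partner A you find a C3-C2 bond order of 1.38, a C9-C3 bond order of 1.48 and a C2-C6 bond order of 1.42. Partner B keeps a C1-N8 bond order of 1.51. Put in terms of progress, C9-C1 has made 36% of its change in bond order, and C6-N8 has made 45% of its change in bond order. On average the two forming bonds stand at 40% of their change in bond order. The blind forecast that the transition state would be central holds: the saddle point is central.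

That leaves the energy, and you fix the convention before any figure: here the level is ωB97M-V/def2-TZVP//B3LYP-D3(BJ)/def2-SVP in the gas phase, energies are told in free energy (low modes after Grimme, 1 atm) and a barrier is measured from the separated molecules, save where something else is named. The path computed for this step runs through the endo saddle point, though the exo one is lower in energy.

What is the climb made of, in terms of the two partners? The 25.2 kcal/mol of electronic energy to distort partner A, the 10.9 kcal/mol of electronic energy to distort partner B and the electronic interaction energy of -15.5 kcal/mol between them add up to the barrier of 20.6 kcal/mol in electronic energy above the separated molecules at B3LYP-D3(BJ)/def2-SVP in the gas phase.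

And where does the whole step end? The calculation arrives at a -13.9 kcal/mol reaction energy in free energy (low modes after Grimme, 1 atm) between the separate, relaxed molecules of the two sides at ωB97M-V/def2-TZVP//B3LYP-D3(BJ)/def2-SVP in the gas phase.

So how high is the climb in free energy? The calculation gives a barrier of 42.6 kcal/mol in free energy (low modes after Grimme, 1 atm) above the separated molecules at ωB97M-V/def2-TZVP//B3LYP-D3(BJ)/def2-SVP in the gas phase. The blind forecast of 35.0 kcal/mol for the barrier in free energy (low modes after Grimme, 1 atm) above the separated molecules at ωB97M-V/def2-TZVP//B3LYP-D3(BJ)/def2-SVP in the gas phase lies 7.6 kcal/mol under the calculated value.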